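Student: What does this step do, `C[Si](C)(C)[N:2]=[N+:7]=[N-:4].c1coc([C:1]#[CH:6])c1>>C[Si](C)(C)[n:2]1[n:7][n:4][c:1](-c2ccco2)[cH:6]1`, and what does its path look like?

Tutor: Let us begin with what the drawing itself tells us. The left side holds an azide and an alkyne. In the azide, the nitrogen chain runs N2, N7, N4, and a trimethylsilyl group sits on N2, with three methyl groups on its silicon. N7 bears the formal positive charge and N4 the formal negative charge. In the alkyne, C1 and C6 are the two carbons of the triple bond: the furan ring sits on C1, and C6 carries one hydrogen. Now read the right side. N2 is bonded to C6, N4 is bonded to C1, the trimethylsilyl group is still on N2, and the furan ring is still on C1. The atoms N2, N7, N4, C1 and C6 now make up one new ring. Two new bonds form, N2-C6 and N4-C1.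

The step drawn here, read from left to right, is a 1,3-dipolar cycloaddition of an azide to an alkyne.

Two conventions come next, before we walk along the path. Unless something else is named, barriers are counted from the complex of the two partners and given in electronic energy, in the gas phase, at B3LYP-D3(BJ)/def2-SVP. For the atoms, by bond order is meant the Wiberg bond order in the IAO basis, by charge the IAO charge.

The path runs in one stage. Look at N2-C6 and N4-C1 on the way from the reactant end. 26% of the way along the stretch of the path in which the bonds change, the electronic energy at B3LYP-D3(BJ)/def2-SVP in the gas phase lies 22.1 kcal/mol above the complex of the two partners; N2-C6 measures 2.18 Å (bond order 0.24), N4-C1 measures 2.31 Å (0.21).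

Where does the transition state lie? The transition state lies at 32% of the stretch of the path in which the bonds change. How early or late is it? Early or late is judged here by the bond orders: on average the two forming bonds have come 23% of their way at the transition state (early under 40%, late over 60%), which makes it early; the place on the way, in per cent of the stretch, is a second measure. And how high is the barrier? The calculation gives a 22.6 kcal/mol barrier above the complex of the two partners, in electronic energy at B3LYP-D3(BJ)/def2-SVP in the gas phase. Beside it comes a 25.4 kcal/mol barrier above the complex of the two partners, in electronic energy at ωB97M-V/def2-TZVP//B3LYP-D3(BJ)/def2-SVP in the gas phase.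

Now look again at N2-C6 and N4-C1, this time beyond the transition state. 75% of the way along the stretch of the path in which the bonds change, the electronic energy at B3LYP-D3(BJ)/def2-SVP in the gas phase lies 11.9 kcal/mol below the complex of the two partners; N2-C6 measures 1.64 Å (bond order 0.96), N4-C1 measures 1.75 Å (0.90). The path goes on beyond the point at 75% of that stretch: the energy there is still 49.6 kcal/mol above the minimum at the product end of the path. The step as drawn has a -61.5 kcal/mol reaction energy between the minima at the two ends of the path, in electronic energy at B3LYP-D3(BJ)/def2-SVP in the gas phase.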